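Looking at the structures alone, the forecaster reasoned that the four diene carbons and the two alkene carbons would close a ring in one go. To fix the names: partner A is `[CH2:4]=[CH:3]/[CH:2]=[CH:6]/C`, which bears C2, C3, C4 and C6, and partner B is `C/[CH:1]=[CH:7]/[N+](=O)[O-]`, which bears C1 and C7. As drawn, two bonds form, C4-C1 and C6-C7, and the product `C[C@@H:6]1[CH:2]=[CH:3][CH2:4][C@H:1](C)[C@H:7]1[N+](=O)[O-]` is a six-membered ring. C6 bears a methyl group, C4 is a plain methylene end, C1 bears a methyl group and C7 bears the nitro group.

The forecaster thought that the nitro group would pull electron density out of the alkene of its molecule, and that this molecule would take density from the diene. It reasoned that the methyl group on the diene terminus would help this flow, while the methyl group on the alkene carbon should blunt it slightly. The forecaster argued that the nitro group should polarise the alkene strongly, so the two new bonds should not be equally formed at the transition state. The alkene carbon remote from the nitro group was expected to carry the greater share of the accepting orbital. The unsubstituted diene terminus was expected to be the more nucleophilic end. The forecaster concluded that the bond between these two carbons should be the short one, and that the bond from the methyl-bearing diene carbon to the nitro-bearing carbon should stay much longer. For the barrier, the forecaster judged that the nitro group and the diene methyl would bring it down, that the alkene methyl and the exo arrangement would push it up slightly, and that attraction between the approaching molecules would trim it further. With one bond expected to be ahead and the other hardly started, the forecaster pictured an early transition state.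

Now the calculation, geometry before energy. The reacting atoms form a ring of six atoms at the exo saddle point. The optimised saddle point has C4-C1 at 2.07 Å at the transition state. For this bond, the forecast of 2.04 Å for C4-C1 came out 0.03 Å too short, which counts as a hit. The other new bond comes next, and the same structure shows C6-C7 at 2.49 Å. The forecast of 2.85 Å for C6-C7 came out 0.36 Å too long. For reference, the finished ring has C4-C1 at 1.55 Å at the product end of the path and C6-C7 at 1.56 Å.

How far have the bonds come? A note on definitions: the bond orders are of Wiberg's kind, in the IAO basis and the charges are IAO charges, at B3LYP-D3(BJ)/def2-SVP. In these terms C4-C1 has made 45% of its change in bond order at the transition state, and C6-C7 has made 24% of its change in bond order. Averaging over the pair, the two forming bonds have made 35% of their change in bond order on average. On the position of the saddle point along the path, the blind forecast that the transition state would be early holds: the transition state is early.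

Charge flow, for my own later reference: partner A has given up 0.17 e of charge at the transition state. On the orbital side, the gap from the HOMO of partner B to the LUMO of partner A at B3LYP-D3(BJ)/def2-SVP, 7.2 eV, is larger than the gap from the HOMO of partner A to the LUMO of partner B at B3LYP-D3(BJ)/def2-SVP, 3.8 eV.

Finally the energies. Convention for these notes: what follows is electronic energy at PBE0-D3(BJ)/def2-TZVP on geometries from B3LYP-D3(BJ)/def2-SVP in the gas phase wherever nothing else is named, with each barrier counted from the separated molecules. Ring closure comes with a reaction energy in electronic energy between the separate, relaxed molecules of the two sides at PBE0-D3(BJ)/def2-TZVP//B3LYP-D3(BJ)/def2-SVP in the gas phase that comes to -49.2 kcal/mol. Splitting the climb into its parts, the electronic distortion energy of partner A at B3LYP-D3(BJ)/def2-SVP in the gas phase, 17.7 kcal/mol, is larger than that of partner B, 13.6 kcal/mol. Set against these costs is an electronic interaction energy of -23.3 kcal/mol between the two distorted partners at the transition state at B3LYP-D3(BJ)/def2-SVP in the gas phase. For the height of the saddle point the computed value is a barrier in electronic energy above the separated molecules at PBE0-D3(BJ)/def2-TZVP//B3LYP-D3(BJ)/def2-SVP in the gas phase that comes to 10.0 kcal/mol. Against that number, the blind forecast of 16.0 kcal/mol for the barrier in electronic energy above the separated molecules at PBE0-D3(BJ)/def2-TZVP//B3LYP-D3(BJ)/def2-SVP in the gas phase came out 6.0 kcal/mol too high.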